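Which bonds have to be made and broken in `C[C:2](Cl)=[C:7]=O.C1C[CH:4]=[CH:3]O1>>C[C@@:2]1(Cl)[C:7](=O)[C@H:3]2OCC[C@@H:4]12`?

As drawn, from left to right, this step is a [2+2] cycloaddition of a ketene with an alkene to a cyclobutanone.

C2-C4 forms and C7-C3 forms. No bond breaks outright: C2-C7 drops to a single bond, and C3-C4 drops to a single bond. Take the ketene. C2 carries a methyl group and a chlorine atom and is double-bonded to C7, which is in turn double-bonded to oxygen. Now the alkene. It is a five-membered ring of four carbons and one oxygen, with its double bond between C3 and C4. C3 is bonded to the ring oxygen and carries one hydrogen, while C4 is bonded to a methylene group of the ring and carries one hydrogen. In the product, C2 has four single bonds: to the methyl carbon, to chlorine, to C7 and to C4. C7 is a ketone carbon between C2 and C3. The new four-membered ring of C2, C7, C3 and C4 shares its C3-C4 edge with the five-membered ring.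

Nothing was optimised in a solvent model: the gas-phase geometries are kept, and the energy in such a model is computed on them as they are; a barrier is counted from the separated molecules; barriers are told in electronic energy, at B3LYP-D3(BJ)/def2-SVP.

The barrier of this step is 20.1 kcal/mol in the gas phase, 17.5 kcal/mol in a conductor-like polarizable continuum model of toluene, a shift of -2.6 kcal/mol with the change of medium.

Across the 79 steps counted in this class, a median shift of -1.7 kcal/mol is found, and a span of -3.1 kcal/mol to -0.9 kcal/mol for eight of ten; this step belongs to those counted and lies within that span.

If a further step of this class is in question, the barrier in the conductor-like model of toluene is estimated as the one in the gas phase less 1.7 kcal/mol; the margin on that is 1.4 kcal/mol (so far does the span reach from its median); no error of a continuum model is in that margin, only the spread of the shift; with 1.4 kcal/mol of margin on 1.7 kcal/mol, eight cases of ten share the sign of the shift, while its size runs from -3.1 kcal/mol to -0.9 kcal/mol.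

Worked through for this step, 20.1 kcal/mol less 1.7 kcal/mol equals 18.4 kcal/mol; computed in the conductor-like model of toluene, the barrier is 17.5 kcal/mol, a distance of 0.9 kcal/mol, inside the margin; without the 1.7 kcal/mol of the rule the gap is 2.6 kcal/mol.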